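What can be read off the drawing before any number is asked for? In `[H]/N=[C:6](\[OH:3])[CH:7]=[C:4](N)N` the carbon C6 carries the hydroxyl oxygen O3 and an imino nitrogen, C7 is a methine carbon next to it, and C4 beyond C7 bears two amino groups. In `N=[C:6]=[CH:7][C:4](N)(N)[OH:3]` the same hydroxyl sits on C4, beside the two amino groups, and C6 has become the middle atom of a cumulated unit between nitrogen and C7. The hydroxyl keeps its hydrogen on both sides. The bond C6-O3 breaks and the bond C4-O3 forms. In the drawing C4-C7 drops to a single bond and C6-C7 rises to a double bond. The reacting atoms O3, C6, C7 and C4 form a ring of four atoms at the transition state.

What would one say without a computer? The forecaster reasoned that an oxygen passing over a chain of three carbons could not overlap with both end carbons at once, so the shift should be costly. It reasoned that the amino groups would push electron density toward C4 and should make it a poor partner for the incoming oxygen. The forecaster thought that the imino group could take up density at C6 as the old bond stretches. It therefore expected C6-O3 to change before C4-O3, and it expected a path in two stages, a loosening and then a closing. The forecaster judged that the product should lie above the reactant, and that the transition state would therefore be late. The hydroxyl was expected to stay bridged throughout, so the barrier should stay under that of a full dissociation.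

Two conventions have to be fixed before anything is quoted. On energies: unless something else is named, an energy here is an electronic energy at B3LYP-D3(BJ)/def2-SVP in the gas phase, and a barrier is counted from the minimum at the reactant end of the path. On bonding, the bond orders are of Wiberg's kind, in the IAO basis.

What has to be known next is where the oxygen stands between its two carbons in the middle of the stretch. In the calculation, at 50% of the stretch of the path in which the bonds change the electronic energy at B3LYP-D3(BJ)/def2-SVP in the gas phase is 56.4 kcal/mol above the minimum at the reactant end of the path, with C4-O3 at 2.00 Å (bond order 0.31), C6-O3 at 1.84 Å (0.46). Where does the top of the path come? The computed path has it that the transition state comes at 54% of the stretch of the path in which the bonds change. As to its position: the blind forecast that the transition state would be late does not hold: judged by how far the bond changes have come, the transition state is central.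

How high is that top? The climb comes out as a 56.7 kcal/mol barrier in electronic energy above the minimum at the reactant end of the path at B3LYP-D3(BJ)/def2-SVP in the gas phase. A second level on the same geometry gives a 57.0 kcal/mol barrier in electronic energy above the minimum at the reactant end of the path at ωB97M-V/def2-TZVP//B3LYP-D3(BJ)/def2-SVP in the gas phase. Against the height, the blind forecast of 50.0 kcal/mol for the barrier in electronic energy above the minimum at the reactant end of the path at B3LYP-D3(BJ)/def2-SVP in the gas phase was 6.7 kcal/mol too low.

Do the two bonds to oxygen change in turn? For the old bond, C6-O3 reaches half of its change at 48% of the stretch of the path in which the bonds change, and for the new one, C4-O3 reaches half of its change at 62% of that stretch. Turning to the sequence: the blind forecast that C6-O3 would change before C4-O3 along the path has the numbers leaning its way: they put C6-O3 ahead, though not by enough on every measure for a firm call. The forecast that the path would run in two stages does not hold: along the path the bonds change in one stage.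

What remains to look at is the far end, where the oxygen should be asked once again how it stands to each carbon. There, at 100% of the stretch of the path in which the bonds change the electronic energy at B3LYP-D3(BJ)/def2-SVP in the gas phase is 34.4 kcal/mol above the minimum at the reactant end of the path, with C4-O3 at 1.50 Å (bond order 0.83), C6-O3 at 2.35 Å (0.04).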